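`CC(=O)[C:7]#[N+:1][O-:2].CN(c1ccccc1)[C:8]#[N:6]`

Look at the two partners with me, atom by atom, and you will see what each reacting atom carries. C7 bears an acetyl group and is triple-bonded to N1. N1 has a positive formal charge and holds O2, which has a negative one. C7 and O2 are therefore the two ends of the chain C7, N1, O2. In the other partner, C8 is triple-bonded to N6, and these two atoms make up the cyano group. The remaining neighbour of C8 is a nitrogen that carries a methyl group and a phenyl ring.

Here is the reaction as drawn: `CC(=O)[C:7]#[N+:1][O-:2].CN(c1ccccc1)[C:8]#[N:6]>>CC(=O)[c:7]1[n:1][o:2][c:8](N(C)c2ccccc2)[n:6]1`. As drawn, from left to right, this step is a 1,3-dipolar cycloaddition of a nitrile oxide to a cyano group.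

You can read the new bonds straight off the drawing: C7-N6 and O2-C8 form. The product as drawn holds a five-membered ring. Walk around it with me: C7 keeps the acetyl group and is bonded to N1 and N6, N1 stays on O2, O2 is bonded to C8, and C8 keeps the nitrogen with the methyl group and the phenyl ring and is bonded to N6. No atom leaves: everything in the two partners stands in the product. The formal charges are gone from the drawing, and C7-N1 and N6-C8, both triple in the partners, appear there as ring bonds.

Now we follow the path, and you need its conventions. Throughout, take the setting, unless another is named: electronic energy, B3LYP-D3(BJ)/def2-SVP, the gas phase, with a barrier measured from the complex of the two partners. For the bonds, the charges are IAO charges and the bond orders are of Wiberg's kind, in the IAO basis.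

Start with the distances C7-N6 and O2-C8: Once 25% of the stretch of the path in which the bonds change lies behind, the electronic energy at B3LYP-D3(BJ)/def2-SVP in the gas phase has come to 16.3 kcal/mol above the complex of the two partners; C7-N6 measures 2.01 Å (bond order 0.31), O2-C8 measures 2.46 Å (0.14). Where does the transition state lie? The transition state comes at 26% of the stretch of the path in which the bonds change. How high does it stand? The calculation finds a barrier of 16.3 kcal/mol above the complex of the two partners, in electronic energy at B3LYP-D3(BJ)/def2-SVP in the gas phase. Beside it stands a barrier of 19.1 kcal/mol above the complex of the two partners, in electronic energy at ωB97M-V/def2-TZVP//B3LYP-D3(BJ)/def2-SVP in the gas phase. How far have the two forming bonds come there? The two forming bonds have made 20% of their change in bond order at the transition state, on average: by that measure (under 40% early, over 60% late) it is early; where it lies on the way, in per cent of the stretch, is another measure.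

The path has a single stage. Do the bonds change together or one after the other? Along the path O2-C8 lags behind C7-N6. In figures, C7-N6 reaches half of its change at 40% of the stretch of the path in which the bonds change, and O2-C8 reaches half of its change at 69% of that stretch.

Now read C7-N6 and O2-C8 once more: Once 74% of the stretch of the path in which the bonds change lies behind, the electronic energy at B3LYP-D3(BJ)/def2-SVP in the gas phase has come to 13.9 kcal/mol below the complex of the two partners; C7-N6 measures 1.43 Å (bond order 1.08), O2-C8 measures 1.88 Å (0.62). The point at 74% of that stretch is not the path's end: its energy stands 35.5 kcal/mol above the minimum at the product end of the path. The calculation gives a -49.4 kcal/mol reaction energy between the minima at the two ends of the path, in electronic energy at B3LYP-D3(BJ)/def2-SVP in the gas phase.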